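A: Take `CO[C:9]([CH2:7][CH2:8][C:2](F)=[CH2:3])=[CH2:4]>>CO[C:9](=[CH2:7])[CH2:4][CH2:3][C:2](F)=[CH2:8]`: the new bond C3-C4 forms and C8-C7 breaks.

B: What does the chain look like around those two bonds?

A: In the reactant the carbons run in a chain from C4 through C9, C7, C8 and C2 to C3, with double bonds at both ends. The new bond C3-C4 joins the two ends of that chain. The methoxy group stays on C9 and the fluorine stays on C2.

B: And the double bonds?

A: C2-C8 rises to a double bond and C7-C9 rises to a double bond, while C3-C2 drops to a single bond and C9-C4 drops to a single bond.

B: What class of step is that?

A: As drawn, from left to right, this step is a Cope rearrangement. The molecules on the two sides of this step are the same, though atoms have changed places: the step is degenerate.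

B: Where do the structures come from?

A: The saddle point and the minima on both sides were optimised at B3LYP-D3(BJ)/def2-SVP, and at the saddle point the reacting atoms form a ring of six atoms in a chair. Every other level is a single point on those geometries.

B: Then three questions are open. How high is the barrier at the geometry's own level, what do the other levels give, and how far does each stand from the first?

A: Unless the sentence names something else, read every energy as electronic energy at B3LYP-D3(BJ)/def2-SVP in the gas phase and every barrier as measured from the reactant at its lowest located minimum. The saddle point has a 38.1 kcal/mol barrier in electronic energy above the reactant at its lowest located minimum at B3LYP-D3(BJ)/def2-SVP in the gas phase.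

B: Now the other levels, one after another.

A: The single points start with a 37.6 kcal/mol barrier in electronic energy above the reactant at its lowest located minimum at B3LYP-D3(BJ)/def2-TZVP//B3LYP-D3(BJ)/def2-SVP in the gas phase.

B: And the next one?

A: Next comes a 39.1 kcal/mol barrier in electronic energy above the reactant at its lowest located minimum at PBE0-D3(BJ)/def2-SVP//B3LYP-D3(BJ)/def2-SVP in the gas phase.

B: That leaves two.

A: The calculation yields a 41.4 kcal/mol barrier in electronic energy above the reactant at its lowest located minimum at M06-2X/def2-TZVP//B3LYP-D3(BJ)/def2-SVP in the gas phase. The last single point has a 43.2 kcal/mol barrier in electronic energy above the reactant at its lowest located minimum at ωB97M-V/def2-TZVP//B3LYP-D3(BJ)/def2-SVP in the gas phase.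

B: What about the two ends of the step?

A: The two minima show a reaction energy that comes to 0.0 kcal/mol in electronic energy between the reactant and the product, each at its lowest located minimum at B3LYP-D3(BJ)/def2-SVP in the gas phase. Those same minima also carry a reaction energy that comes to 0.0 kcal/mol in electronic energy between the reactant and the product, each at its lowest located minimum at ωB97M-V/def2-TZVP//B3LYP-D3(BJ)/def2-SVP in the gas phase.

B: Now the distance of each single point from the geometry's own level, in the same order. What of B3LYP-D3(BJ)/def2-TZVP?

A: Set against B3LYP-D3(BJ)/def2-SVP, B3LYP-D3(BJ)/def2-TZVP//B3LYP-D3(BJ)/def2-SVP moves the barrier, counted from the reactant at its lowest located minimum, by 0.5 kcal/mol: the two values count as about the same; both barriers are in electronic energy in the gas phase.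

B: And M06-2X/def2-TZVP?

A: Set against B3LYP-D3(BJ)/def2-SVP, M06-2X/def2-TZVP//B3LYP-D3(BJ)/def2-SVP raises the barrier, counted from the reactant at its lowest located minimum, by 3.3 kcal/mol; both barriers are in electronic energy in the gas phase.

B: And ωB97M-V/def2-TZVP?

A: Set against B3LYP-D3(BJ)/def2-SVP, ωB97M-V/def2-TZVP//B3LYP-D3(BJ)/def2-SVP raises the barrier, counted from the reactant at its lowest located minimum, by 5.1 kcal/mol; both barriers are in electronic energy in the gas phase.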